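I start with what is drawn. The diene of the cyano member is `C/C=C/C=C/C#N`, and that of the chloro member is `C/C=C/C=C/Cl`. The partner is the same both times, `N#C/C=C/Cl`. I write out one whole reaction to keep the labels straight: `C/[CH:8]=[CH:6]/[CH:9]=[CH:1]/C#N.N#C/[CH:5]=[CH:4]/Cl>>C[C@H:8]1[CH:6]=[CH:9][C@@H:1](C#N)[C@@H:5](C#N)[C@@H:4]1Cl`.

Where do the groups sit? C8 carries a methyl group. C1 carries the group that varies. C4 carries chlorine, and C5 carries a cyano group. Two bonds form: C8-C4 closes and C1-C5 closes. The reacting atoms form a ring of six atoms at the transition state, endo in both members. The changed group stands on C1 itself, an atom that gets a new bond. Its new neighbour is C5.

What would one say from the structures alone? The forecaster reasoned that the cyano group on C5 leaves the alkene short of electrons, so that the diene would have to supply them. It reasoned that chlorine on C1 would pull a little by induction, and that its lone pair would push back into the diene. The cyano group on C1 was expected to drain the diene, which should leave two depleted partners facing each other. That mismatch should weaken the bonding between them at the transition state. The forecaster expected the chloro member to have the lower barrier, by a clear gap.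

I fix the convention before any energy: unless something else is named, an energy here is an electronic energy at ωB97M-V/def2-TZVP on geometries from B3LYP-D3(BJ)/def2-SVP in the gas phase, and a barrier is counted from the separated molecules. On the order of the two: the blind forecast that the chloro member would have the lower barrier holds: the barrier in electronic energy above the separated molecules at ωB97M-V/def2-TZVP//B3LYP-D3(BJ)/def2-SVP in the gas phase for the chloro member, 19.7 kcal/mol, is lower than that for the cyano member, 21.9 kcal/mol. From one member to the other, the barrier in electronic energy above the separated molecules at ωB97M-V/def2-TZVP//B3LYP-D3(BJ)/def2-SVP in the gas phase of the chloro member lies 2.2 kcal/mol below that of the cyano member. As for the size of that gap, the blind forecast of 3.0 kcal/mol for the gap by which the chloro member would lie below the other, both barriers taken in electronic energy above the separated molecules at ωB97M-V/def2-TZVP//B3LYP-D3(BJ)/def2-SVP in the gas phase, came out 0.8 kcal/mol too large, which counts as a hit.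

Now the two transition states. I need one definition: bond orders are Wiberg bond orders in the IAO basis, at B3LYP-D3(BJ)/def2-SVP. C1-C5 is the bond I ask about next, then C8-C4. In the calculation, the two members are about the same in the mean share of their change in bond order that the two forming bonds have made, the share of its change in bond order that C8-C4 has made, the share of its change in bond order that C1-C5 has made and the synchronicity, all at the transition state. On their place along the path, the transition state is early in both members.

Where does each step end? For the products, the reaction energy in electronic energy between the separate, relaxed molecules of the two sides at ωB97M-V/def2-TZVP//B3LYP-D3(BJ)/def2-SVP in the gas phase for the cyano member, -39.7 kcal/mol, is higher than that for the chloro member, -45.6 kcal/mol.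

I finish with the geometry's own level, where the barrier in electronic energy above the separated molecules at B3LYP-D3(BJ)/def2-SVP in the gas phase for the cyano member, 15.8 kcal/mol, is higher than that for the chloro member, 13.1 kcal/mol.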